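Start with the groups that sit on or next to the reacting atoms, and read them off this drawing: `CC(C)C/[N:4]=[C:3](\C)[N-:2][N+:5]#[C:8]C>>CC(C)C[n:4]1[c:8](C)[n:5][n:2][c:3]1C`. The step drawn here, read from left to right, is a ring closure of an N-imidoyl nitrile imine to a 4H-1,2,4-triazole. What do you see on the left? You see an open chain with a methyl group on C8, a methyl group on C3 and an isobutyl group on N4. C8 and N5 share a triple bond. N5 carries the formal plus charge, and its neighbour N2 carries the formal minus charge. N2 is bonded to C3, and C3 is joined to N4 by a double bond. And on the right? You see a neutral molecule built on a five-membered ring, with neither formal charge remaining. Which bond is new? There is one: C8-N4 forms and joins the two ends of the chain. Which bond is gone? No link between two atoms is lost; what differs is the bond multiplicity along the chain. Write the ring with localised double bonds and you can read it off: N2-C3 rises to a double bond, C3-N4 drops to a single bond, and C8-N5, triple on the left, is double on the right. The geometries come from B3LYP-D3(BJ)/def2-SVP and stay the same at both levels; reaction energies are differences between the reactant and the product, each at its lowest located minimum; electronic energies in the gas phase are used throughout. From M06-2X/def2-TZVP to ωB97M-V/def2-TZVP this step's reaction energy goes from -60.8 kcal/mol to -64.2 kcal/mol, a shift of -3.4 kcal/mol. For this class (33 counted steps), the median shift is -3.8 kcal/mol and eight of ten fall between -4.3 kcal/mol and -3.4 kcal/mol; this step is among those counted and lies at the upper end of that span. For a further step of this class, the class's rule gives its reaction energy at ωB97M-V/def2-TZVP as the one at M06-2X/def2-TZVP less 3.8 kcal/mol, give or take 0.5 kcal/mol (how far the span above reaches from its median); what the margin covers is the shift's spread among the counted steps, not the error of either level. Worked on this step, -60.8 kcal/mol less 3.8 kcal/mol makes -64.6 kcal/mol; the value computed at ωB97M-V/def2-TZVP is -64.2 kcal/mol, a gap of 0.4 kcal/mol, inside the margin.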